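Note to self, start from the drawing. In `[H]/N=[CH:8]/[O:6][C:9](C)=O` an acetyl group sits on O6, and O6 links that group to C8. C9 is the carbonyl carbon of the acetyl group: it bears a methyl group and the carbonyl oxygen, and no hydrogen. C8 bears one hydrogen, H8, and a double bond to an imine nitrogen, which carries a hydrogen of its own. The whole reaction as drawn is `[H]/N=[CH:8]/[O:6][C:9](C)=O>>C[CH:9]=O.N=[C:8]=[O:6]`. The steps classed with this one are steps that start from one molecule, taken from two public data sets and computed anew; they share one pattern of bonds with it: a carbon-hydrogen bond forms, a carbon-hydrogen bond breaks, a carbon-oxygen bond breaks and a carbon-oxygen single bond becomes a double bond. The sorting looks at the changing bonds and at which of them share an atom, at nothing beyond in the molecule; the members hold up to 9 non-hydrogen atoms.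

Now the same thing in this molecule's own atoms. There is one starting molecule, an ester of acetic acid, with O6 as the singly bonded ester oxygen between C8 and C9. H8 is the hydrogen that changes partners: C8-H8 breaks and C9-H8 forms. C9-O6 breaks as well, which cuts the molecule in two, and O6-C8 rises to a double bond. At the saddle point the reacting atoms C8, H8, C9 and O6 form a ring of four atoms. The products are acetaldehyde, `C[CH:9]=O`, where C9 now bears the former H8 in place of O6, and isocyanic acid, `N=[C:8]=[O:6]`, where C8 bears two double bonds, one to nitrogen and one to O6, and no hydrogen.

B3LYP-D3(BJ)/def2-SVP for energies, geometries and harmonic frequencies alike, an ideal gas at 298.15 K and 1 atm; in this class one molecule passes through the saddle point, and barriers count from the minimum at the reactant end of the path. To the electronic barrier are added the changes in zero-point energy and thermal enthalpy and the entropy term, which is minus the temperature times the change in entropy. This step's barrier is 60.7 kcal/mol in electronic energy and 57.4 kcal/mol in free energy: a correction of -3.3 kcal/mol. In the 63 steps counted for this class the median correction is -4.1 kcal/mol, four in five from -5.7 kcal/mol to -2.8 kcal/mol; this step's correction lies inside that range. Taking 4.1 kcal/mol off the electronic barrier of each of these steps gave the one in free energy to within 1.6 kcal/mol in at least four cases in five: the margin to keep. For this step the median correction gives 56.6 kcal/mol, the computed barrier 57.4 kcal/mol: a gap of 0.8 kcal/mol, inside the margin.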